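On seeing the structures, the forecaster thought of a dipolar cycloaddition in which a three-atom unit closes onto an alkene. The structures themselves say this much: partner A is `CC(=O)[C:9]#[N+:4][O-:6]`, which bears N4, O6 and C9, and partner B is `[CH2:8]=[CH:7]OC`, which bears C7 and C8. In partner A an acetyl group sits on C9, and C9 is joined to N4, which is joined to O6. In partner B a methoxy group sits on C7, and C8 is the unsubstituted methylene end. Two new bonds, C9-C7 and O6-C8, close a five-membered ring in the product `CO[C@H]1CON=C1C(C)=O`.

The forecaster reasoned that the acetyl group would pull down the frontier orbitals of partner A. It reasoned that the methoxy group would make partner B the electron-rich counterpart. From this push-pull pairing the forecaster expected an accelerated reaction, so the barrier should be moderate when counted from the complex of the two partners. The forecaster argued that carbon-carbon bonds usually run ahead in such cycloadditions, so the carbon-carbon contact should be the tighter of the two at the saddle point. The oxygen-carbon contact was expected to be the longer one. With a quick reaction in mind, the forecaster expected an early transition state in which both new bonds would still be long.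

Now the calculation. As to the course of the path, the path runs in one stage, and the reacting atoms form a ring of five atoms at the saddle point. The geometry comes next, beginning with the carbon-carbon contact. The optimised saddle point has C9-C7 at 2.14 Å at the transition state. The forecast of 2.15 Å for C9-C7 came out 0.01 Å too long, which counts as a hit. For the other contact the same structure shows O6-C8 at 2.29 Å. On this second distance, the forecast of 2.55 Å for O6-C8 came out 0.26 Å too long.

How far have the two bonds come at that point? A convention is needed here: by bond order is meant the Wiberg bond order in the IAO basis, by charge the IAO charge, at B3LYP-D3(BJ)/def2-SVP. By this measure C9-C7 has covered 35% of the way to its product bond order at the transition state, and O6-C8 has covered 27% of the way to its product bond order. Across the pair, on average the two forming bonds stand at 31% of their change in bond order. Regarding the place of the saddle point on the path, the blind forecast that the transition state would be early holds: this is an early transition state.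

What remains is the height of the saddle point. One convention covers the energies: unless something else is named, an energy here is an electronic energy at ωB97M-V/def2-TZVP on geometries from B3LYP-D3(BJ)/def2-SVP in the gas phase, and a barrier is counted from the complex of the two partners. A decomposition is available from the separated molecules, where the 23.0 kcal/mol of electronic energy to distort partner A, the 6.5 kcal/mol of electronic energy to distort partner B and the electronic interaction energy of -18.0 kcal/mol between them add up to the barrier of 11.5 kcal/mol in electronic energy above the separated molecules at B3LYP-D3(BJ)/def2-SVP in the gas phase. Across the whole path the calculation gives a reaction energy of -38.0 kcal/mol in electronic energy between the minima at the two ends of the path at ωB97M-V/def2-TZVP//B3LYP-D3(BJ)/def2-SVP in the gas phase. The climb from the complex comes out as a 22.0 kcal/mol barrier in electronic energy above the complex of the two partners at ωB97M-V/def2-TZVP//B3LYP-D3(BJ)/def2-SVP in the gas phase. The blind forecast of 11.0 kcal/mol for the barrier in electronic energy above the complex of the two partners at ωB97M-V/def2-TZVP//B3LYP-D3(BJ)/def2-SVP in the gas phase came out 11.0 kcal/mol too low.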